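The forecaster thought of a concerted cycloaddition at once: the azoxy unit would act as a three-atom dipole and ethylene would add across its two ends.

I fix the names before anything else. Partner A is `C/[N:1]=[N+:9](/C)[O-:3]`, which bears N1, O3 and N9, and partner B is `[CH2:5]=[CH2:6]`, which bears C5 and C6. Now I read the drawing myself. N1 is double-bonded to N9. N9 carries the formal positive charge and O3 the formal negative charge. A methyl group stands on N1 and another on N9. C5 and C6 are the two carbons of the double bond. Two bonds form, N1-C5 and O3-C6. N1-N9 drops to a single bond, and so does C5-C6. The drawn product is a five-membered ring of N1, N9, O3, C6 and C5. That much is certain, and I commit to it.

Next I follow the forecaster on the cost of the step. The forecaster reasoned that azoxy compounds would be reluctant dipoles. It reasoned that the nitrogen-nitrogen pi bond was strong and the charge well delocalized, so bending the dipole would be costly. The forecaster argued that the product would gain only weak nitrogen-nitrogen and nitrogen-oxygen single bonds, which is mistaken: the product is left with those, but the bonds it gains are N1-C5 and O3-C6. The forecaster judged that neither frontier pairing would be especially favourable with ethylene. All of these costs should show in the barrier. The forecaster inferred a figure for it from them, in free energy above the encounter complex.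

The geometry came next in that reasoning. The forecaster reasoned that the two ends of the dipole would differ. It thought the negatively charged oxygen would be the better nucleophile toward C6. The forecaster reasoned that N1 was a neutral imine-type nitrogen that would bond less readily. O3-C6 should therefore be somewhat further along than N1-C5. The forecaster inferred a shorter length for O3-C6 than for N1-C5. The forecaster judged that the transition state would be central, with the carbon-carbon pi bond only partly broken.

I set those expectations aside and go to the calculation. I start with the saddle point itself. The optimised structure has a single imaginary frequency of 497i cm-1. I want to know what that motion is made of. Of the stretching of the two forming bonds in the imaginary mode, N1-C5 makes up 55%.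

I take N1-C5 now. The computed structure shows an N1-C5 distance of 2.04 Å at the transition state. The forecast of 2.20 Å for N1-C5 was 0.16 Å too long.

I move to the other forming bond. Here the saddle point has an O3-C6 distance of 2.00 Å. The forecast of 2.05 Å for O3-C6 was 0.05 Å too long, which counts as a hit.

For scale I look at the finished ring, which comes with an N1-C5 distance of 1.47 Å at the product end of the path and an O3-C6 distance of 1.43 Å.

Distances alone leave me short of the bonding, so I ask about that next. The charges are IAO charges and the bond orders are of Wiberg's kind, in the IAO basis, at B3LYP-D3(BJ)/def2-SVP. The two new links show N1-C5 with a bond order of 0.47 at the transition state and O3-C6 with a bond order of 0.44. The remaining links of the ring show N1-N9 with a bond order of 1.29, C5-C6 with a bond order of 1.46 and N9-O3 with a bond order of 1.21. Now I place the new links on their way. N1-C5 has covered 47% of the way to its product bond order, and O3-C6 has covered 45% of the way to its product bond order. On average the two forming bonds stand at 46% of their change in bond order. The blind forecast that the transition state would be central holds: this is a central transition state.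

I compare the two new links directly. At the transition state, N1-C5 and O3-C6 are about equally far along. Then I look at the whole path. Along the path the bonds change in one stage, and along the path N1-C5 and O3-C6 change together.

Does charge move between the partners? Partner A has taken up 0.07 e of charge at the transition state, and partner B has given up 0.07 e of charge at the transition state.

Now I turn to the energy. What follows is free energy (harmonic, 1 M) at M06-2X/def2-TZVP on geometries from B3LYP-D3(BJ)/def2-SVP in the gas phase wherever nothing else is named, with each barrier counted from the complex of the two partners. I split the climb into its parts. The 28.4 kcal/mol of electronic energy to distort partner A, the 10.1 kcal/mol of electronic energy to distort partner B and the electronic interaction energy of -16.1 kcal/mol between them add up to the barrier of 22.4 kcal/mol in electronic energy above the separated molecules at B3LYP-D3(BJ)/def2-SVP in the gas phase. I compare the two partners. The electronic distortion energy of partner B at B3LYP-D3(BJ)/def2-SVP in the gas phase, 10.1 kcal/mol, is smaller than that of partner A, 28.4 kcal/mol.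

I want the balance of the step as well. The step closes with a reaction energy in free energy (harmonic, 1 M) between the minima at the two ends of the path at M06-2X/def2-TZVP//B3LYP-D3(BJ)/def2-SVP in the gas phase that comes to -8.0 kcal/mol.

One number remains, the one I came for. The calculation gives a barrier of 34.6 kcal/mol in free energy (harmonic, 1 M) above the complex of the two partners at M06-2X/def2-TZVP//B3LYP-D3(BJ)/def2-SVP in the gas phase. The blind forecast of 35.0 kcal/mol for the barrier in free energy (harmonic, 1 M) above the complex of the two partners at M06-2X/def2-TZVP//B3LYP-D3(BJ)/def2-SVP in the gas phase was 0.4 kcal/mol too high, which counts as a hit.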